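The forecaster could see the drawn structures, the list of bonds that change, and the method to be used; it could see no energy, no optimised geometry and no bond order. The starting material is `N#C[C:1]12N[C:8]1(O)[CH:9]=[N:7]2`. Read off the drawing, C1 and C8 are joined to each other and both are joined to the same ring nitrogen that bears a hydrogen, which makes a three-membered ring. The same two carbons also belong to a four-membered ring that runs on through C9 and N7. C1 carries the cyano group and C8 carries the hydroxyl group. The product is `N#C[c:1]1[nH][c:8](O)[cH:9][n:7]1`, a single five-membered ring with the same two substituents on the same two carbons. Only one bond has to go: C8-C1 breaks, and the two small rings merge into one.

From that drawing the forecaster reasoned that the shared bond between the two small rings should be weak from the start. It reasoned further that the flat, conjugated five-membered product would be a great deal more stable than the cage. The forecaster concluded that a step releasing so much energy should have a transition state close to the starting material, with the bridge bond expected to be stretched only a short way. The forecaster thought the cyano group would steady negative character growing on C1, and that the hydroxyl group would push electron density toward C9 and N7. It expected the lone pair of the ring nitrogen to weaken the bridge as well. On all this the forecaster argued for a small barrier, an early saddle point and a bridge distance not much beyond the ordinary value.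

Now to the optimised structures, beginning with the geometry of the bridge. In the starting cage the calculation has C8-C1 at 1.49 Å at the reactant end of the path. At the saddle point, which is marked by a single imaginary frequency of 560i cm-1, the same contact appears as C8-C1 at 1.90 Å at the transition state. On that distance, the forecast of 1.75 Å for C8-C1 is 0.15 Å shorter than the calculated value and counts as a hit.

The next question is how much bonding remains across the gap and what the neighbouring ring bonds are doing. For what comes next, charges are IAO charges and bond orders are Wiberg bond orders in the IAO basis, at B3LYP-D3(BJ)/def2-SVP. The bridge keeps a C8-C1 bond order of 0.41 at the transition state. Around the former four-membered ring the computed structure shows a C8-C9 bond order of 0.93, a C9-N7 bond order of 1.89 and a C1-N7 bond order of 1.02. The two bridgehead carbons can be followed by their charges. The cage starts with C8 with a charge of 0.28 e at the reactant end of the path and C1 with a charge of 0.12 e. The saddle point has C8 with a charge of 0.39 e at the transition state and C1 with a charge of -0.03 e. As a measure of progress, C8-C1 has covered 58% of the way to its product bond order, and the path has a single stage. The blind forecast that the transition state would be early does not hold: the saddle point is central.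

That leaves the energies. Here the level is ωB97M-V/def2-TZVP//B3LYP-D3(BJ)/def2-SVP in the gas phase and the energies are given in electronic energy, unless something else is named; a barrier is counted from the minimum at the reactant end of the path. From cage to five-membered ring the calculation finds a reaction energy of -78.5 kcal/mol in electronic energy between the minima at the two ends of the path at ωB97M-V/def2-TZVP//B3LYP-D3(BJ)/def2-SVP in the gas phase. Getting over the saddle point costs a barrier of 23.7 kcal/mol in electronic energy above the minimum at the reactant end of the path at ωB97M-V/def2-TZVP//B3LYP-D3(BJ)/def2-SVP in the gas phase. For the height of this climb, the blind forecast of 8.0 kcal/mol for the barrier in electronic energy above the minimum at the reactant end of the path at ωB97M-V/def2-TZVP//B3LYP-D3(BJ)/def2-SVP in the gas phase lies 15.7 kcal/mol under the calculated value.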